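The ring of atoms in which the bonds change stands at the saddle point alone, and its six members can be picked out of the reaction as drawn: `CC[C:4]([CH2:9][CH2:5][CH:3]=[CH2:2])=[CH2:6]>>CC[C:4](=[CH2:9])[CH2:6][CH2:2][CH:3]=[CH2:5]`. Read round from the new bond, they are C2, C3, C5, C9, C4 and C6, and the calculation gives this ring the shape of a chair.

The step drawn here, read from left to right, is a Cope rearrangement.

Each side of the arrow is an open chain of six carbon atoms with a carbon-carbon double bond at each of its ends and an ethyl branch on the inner carbon of one of those double bonds. The two sides are one and the same compound, a neutral hydrocarbon, and the labels alone tell them apart. On the left, C4-C6 and C2-C3 are the double bonds, and the methylene carbons C9 and C5 link them through a single bond, C5-C9.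

In the step, one bond forms and one breaks. C2-C6 forms between the two methylene ends of the chain, and C5-C9 breaks between the two inner methylene carbons. The four remaining bonds of the ring change with them: C2-C3 drops to a single bond, C4-C6 drops to a single bond, C3-C5 rises to a double bond and C9-C4 rises to a double bond. On the right, C9 and C5 are therefore the methylene ends, and C6 and C2 are the inner methylene carbons that join the two new double bonds. The drawing fixes which bonds change; it carries no distance and no energy.

As for what the reacting atoms bear, the one substituent among them is the ethyl group on C4, which stays there on both sides of the arrow and carries no hydrogen at that carbon. C3 bears one hydrogen, and C2, C5, C6 and C9 bear two hydrogens each. There is no heteroatom anywhere in the molecule. C6 and C9 are the two neighbours of C4 in the chain, which puts one end of C2-C6 and one end of C5-C9 next to the carbon with the ethyl group, while C2 and C5 are the two neighbours of C3.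

How far a bond has come means the share that it has made of its change in Wiberg bond order between the path's two ends; energies are electronic, at B3LYP-D3(BJ)/def2-SVP, in the gas phase, counted from the minimum at the reactant end of the path. The barrier comes to 32.8 kcal/mol, the reaction energy to 0.0 kcal/mol. The saddle point in numbers: C2-C6 2.06 Å (bond order 0.49) and C5-C9 2.06 Å (bond order 0.49). At the saddle point the two forming and breaking bonds have come 50% of their way on the mean; its class, 509 steps computed alike, has a median of 49%, with eight of ten from 47% to 53%: this step lies inside that span. Of these steps the half with a reaction energy of -2.0 kcal/mol or under has its saddle points at a median of 48%, the other half at 50%: in this class the bonds have come less far at the saddle points of the steps with the lower reaction energies; this step is of the half with the higher reaction energies. From class to class: of the 87 classes computed alike, the third whose median reaction energies are the most downhill (-107.9 kcal/mol to -31.5 kcal/mol) has its classes' saddle points at a median of 27%, the middle third 39%, the third at the uphill end (-9.5 kcal/mol to +39.7 kcal/mol) 51%; this step's class, at -2.0 kcal/mol, is of the last third; for related steps textbooks know this direction, the more downhill the earlier the saddle point, as the Hammond postulate. Eight of ten or more of the steps of this step's class keep within 4 points of its median; allow for as much on a next step of the class; less far the lower that next step's reaction energy.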